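`O=[CH:5][C:2](O)(O)[NH2:9]`

Four atoms carry the step. C5-H9 forms, N9-H9 breaks and C2-C5 breaks, while C2-N9 rises to a double bond. Written out for the hydrogen member, the reaction is `O=[CH:5][C:2](O)(O)[NH2:9]>>O[C:2](O)=[NH:9].O=[CH2:5]`. At the saddle point the reacting atoms C2, C5, H9 and N9 form a ring of four atoms.

What is changed between the two reactions? In `[NH2:9][C:2](O)(O)[CH:5]=O` the carbonyl carbon C5 bears a hydrogen; in `CC(=O)C(N)(O)O` it bears a methyl group. Nothing else differs. The products are `N=C(O)O` in both cases, beside `C=O` in one and `CC=O` in the other.

Where does the varied group sit? It stands directly on C5. That atom takes up H9 and gives up its bond to C2. Two questions are open. What does a methyl group at this position do to the barrier? And what does it do to the bonds and charges of the four-membered ring?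

How high are the two barriers? A word on conventions comes before any energy: unless something else is named, an energy here is an electronic energy at B3LYP-D3/TZVP in the gas phase, and a barrier is counted from the reactant as the data set optimised it on its own. The energies are the RGD1 data set's own, at B3LYP-D3/TZVP; the set assigned each saddle point to its reaction with a trained classifier and reports no path followed from any of them at a DFT level; bond orders and charges are ours, at B3LYP-D3(BJ)/def2-SVP on the data set's geometries. With that fixed, from the hydrogen member to the methyl member the barrier in electronic energy at B3LYP-D3/TZVP in the gas phase (above the reactant as the data set optimised it on its own) goes up by 4.2 kcal/mol, from 86.9 kcal/mol to 91.1 kcal/mol.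

How far has each bond of C5 changed at the saddle point? For what is meant by such quantities, the bond orders are of Wiberg's kind, in the IAO basis and the charges are IAO charges, at B3LYP-D3(BJ)/def2-SVP on the data set's geometries. The two bonds that involve C5 are C5-H9 and C2-C5. Set against each other, at the transition state of the hydrogen member, C2-C5 is less advanced than C5-H9, and at the transition state of the methyl member, C5-H9 is further along than C2-C5.

What of the bond that gives up the hydrogen? N9-H9 is held against C2-C5 in the same manner. Here at the transition state of the hydrogen member, N9-H9 is further along than C2-C5, and at the transition state of the methyl member, N9-H9 is further along than C2-C5.

Where does the saddle point stand between the two sides? By the computed bond orders, the transition state is central in both members.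

Which quantities does the methyl group leave alone? Across the ring, the two members are about the same in the share of its change in bond order that C5-H9 has made, the share of its change in bond order that N9-H9 has made, the share of its change in bond order that C2-C5 has made, the charge on H9, the charge on N9 and the charge on C2, all at the transition state.

What does differ in the ring? The atom to look at is C5 itself, the one that bears the varied group. In the charges, the charge on C5 at the transition state of the hydrogen member, 0.05 e, is more negative than that at the transition state of the methyl member, 0.20 e.

What about the energy of the product side? For the two sets of products, the reaction energy in electronic energy at B3LYP-D3/TZVP in the gas phase (between the molecules of the two sides, each as the data set optimised it on its own) for the methyl member, 22.0 kcal/mol, is lower than that for the hydrogen member, 23.8 kcal/mol.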